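`CC[C:1]#[N+:5][N-:8]C.CC/[CH:2]=[N:3]/C`

Note for later. Start with the ring: C1, N5, N8, C2 and N3, five atoms in a closed loop at the transition state. The reaction as drawn: `CC[C:1]#[N+:5][N-:8]C.CC/[CH:2]=[N:3]/C>>CC[C:1]1=[N:5][N:8](C)[C@H:2](CC)[N:3]1C`. The step drawn here, read from left to right, is a 1,3-dipolar cycloaddition of a nitrile imine to an imine.

Going through the labels on the left side. In the first molecule, C1 carries an ethyl group and is drawn triple-bonded to N5. N5 bears the formal plus charge and is joined by a single bond to N8, which bears the formal minus charge and a methyl group. In the second molecule, C2 carries an ethyl group and a hydrogen and is drawn double-bonded to N3, and N3 carries a methyl group. The chain C1, N5, N8 supplies three atoms of the ring, and C2 and N3 supply the other two.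

Now the right side. Two bonds form, C1-N3 and N8-C2, and these close the ring. C1-N5 is drawn there as a double bond, and N3-C2 drops to a single bond. The methyl groups stay on N3 and N8, the ethyl groups on C1 and C2. C2 is a stereocentre in the drawn product, with N3, N8, its ethyl group and its hydrogen around it.

Where does the transition state lie? The transition state comes at 21% of the stretch of the path in which the bonds change. For the next question, by bond order is meant the Wiberg bond order in the IAO basis. How far along is the transition state by that measure? Early or late is judged here by the bond orders: on average the two forming bonds have come 20% of their way at the transition state (early under 40%, late over 60%), which makes it early; the place on the way, in per cent of the stretch, is a second measure.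

Energies next. What follows is electronic energy at B3LYP-D3(BJ)/def2-SVP in the gas phase, with each barrier counted from the complex of the two partners, wherever nothing else is named. How high is the barrier? The calculation finds a 7.9 kcal/mol barrier in electronic energy above the complex of the two partners at B3LYP-D3(BJ)/def2-SVP in the gas phase. Next to that stands a 9.2 kcal/mol barrier in electronic energy above the complex of the two partners at ωB97M-V/def2-TZVP//B3LYP-D3(BJ)/def2-SVP in the gas phase.

Look at C1 and N3, and at N8 and C2: once 25% of the stretch of the path in which the bonds change lies behind, the electronic energy at B3LYP-D3(BJ)/def2-SVP in the gas phase has come to 7.7 kcal/mol above the complex of the two partners; C1-N3 measures 2.05 Å (bond order 0.33), N8-C2 measures 2.48 Å (0.19).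

Do C1-N3 and N8-C2 change together or one after the other? Along the path N8-C2 lags behind C1-N3. Bond by bond, C1-N3 is half changed at 33% of the stretch of the path in which the bonds change, and N8-C2 is half changed at 61% of that stretch. The path runs in two stages through a single transition state, with no minimum between them.

Then to the same atoms, C1 and N3, N8 and C2: once 100% of the stretch of the path in which the bonds change lies behind, the electronic energy at B3LYP-D3(BJ)/def2-SVP in the gas phase has come to 41.9 kcal/mol below the complex of the two partners; C1-N3 measures 1.43 Å (bond order 1.02), N8-C2 measures 1.51 Å (0.94).

At 100% of that stretch the path is not yet at its end: the energy there lies 11.5 kcal/mol above the minimum at the product end of the path. For the step as drawn, the calculation gives a reaction energy that comes to -53.4 kcal/mol in electronic energy between the minima at the two ends of the path at B3LYP-D3(BJ)/def2-SVP in the gas phase.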